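How high is the barrier when one aromatic ring turns past its neighbour? We put `[n:5]12[n:8]c(ncc2c[cH:9][c:7]1-[c:6]1[c:4]([O:3]C)ccc[n:2]1)Nc1c(OC)cc(C2CCN(CC(=O)N)CC2)cc1`, compound P, on the board, and beside it `NC(=O)Cc1ccc(Nc2c3scc[c:16]3[c:15](-[c:14]3[cH:12]ccc[c:10]3[O:11]C)[n:13]n2)cc1`, compound Q. Each shows a turn around the bond between two aromatic rings, by way of the flat form. We start with what the drawings share. In both, the axis leaves a six-membered aromatic ring whose neighbouring carbon carries a methoxy group, and in both it ends on a ring that is fused to another ring. The neural network potential OrbMol v2 yielded both energies and geometries. Now we look for what differs at the moving part. In compound P the methoxy ring is a pyridine, with N2 bonded directly to C6, whereas in compound Q it is a benzene ring, with C12 bonded to C14. The partner ring differs as well: C7 sits in a five-membered ring that shares N5 with a six-membered ring holding N8, and C15 sits in a six-membered ring with N13 and a second ring nitrogen, fused to a thiophene ring at C16.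

We take compound P first and walk round its axis atom by atom. Around C6-C7 of compound P, N2 is bare, C4 bears a methoxy group, C9 bears a hydrogen and N5 belongs to a fused ring. Going through the plane brings C4 of compound P past C9 and N2 past N5. We turn the pyridine ring through that passage and write down the angles. At the top of the barrier the twist about C6-C7 of compound P comes to 0°; it is about 45° in the starting form and about 50° in the final form. At the top of the barrier the dihedral angle C4-C6-C7-N5 of compound P comes to 180°. Next we mark the contacts on each edge. At the top of the barrier, where C4 of compound P meets C9, O3···H9 is down to 2.18 Å. On the edge where N2 of compound P faces N5, the closest contact at the top of the barrier is N2···N8 at 2.75 Å. We also check the frame that carries the turning ring. C6-C7 of compound P keeps the value 1.47 Å from start to end, and the angle N2-C6-C7 of compound P stays at 118° throughout. The potential aims to copy ωB97M-V with def2-TZVPD.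

We move across the board and run the same walk on the other drawing, where the methoxy oxygen O11 is bonded to C10. Next to the axis of compound Q, C16 belongs to a fused ring, N13 is bare, C10 bears a methoxy group and C12 bears a hydrogen. Going through the plane brings C10 of compound Q past N13 and C12 past C16. The angle between the two ring planes of compound Q goes from about 70° in the starting form to 0° at the top of the barrier and to about 65° in the final form. At the top of the barrier, where C10 of compound Q meets N13, O11···N13 is down to 2.54 Å.

With both walks on the board, we turn to the energies. The zero is the first minimum, with gas-phase electronic energy. We read off a climb of 2.6 kcal/mol to the saddle point for compound P and a climb of 12.0 kcal/mol to the saddle point for compound Q. A single starting conformer stands behind each barrier. The end of compound P lies at 0.0 kcal/mol against the start, which counts as level, and the end of compound Q lies at 0.1 kcal/mol against the start, which counts as level. A single saddle point was found in each molecule, and others may exist. We set the two climbs side by side. Compound P passes over a barrier 9.4 kcal/mol lower than that of compound Q. We glance again at the whole drawings: compound P carries a piperidine ring on its aniline arm, where compound Q carries an amide side chain on a benzene ring. These molecules differ in more than the groups next to the axis.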